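`CN1CCN(CCN[CH2:4][c:7]2cn(Cc3ccc(F)cc3)[n:9][c:1]2-[c:2]2[c:3]([CH3:6])ccc[cH:8]2)CC1`

We begin with what stays the same on both sides of the step: both rings, the fluorobenzyl group on the pyrazole nitrogen, and the arm on C7 running out to the methylpiperazine ring. On the board we draw `CN1CCN(CCN[CH2:4][c:7]2cn(Cc3ccc(F)cc3)[n:9][c:1]2-[c:2]2[c:3]([CH3:6])ccc[cH:8]2)CC1`. Start and end look alike on paper, and the moving part is C2-C1, joining a benzene carbon to a pyrazole carbon. A neural network potential named OrbMol v2 yielded the energies and structures. We walk round that bond on the drawing. No bond forms or breaks: this is a biaryl-type turn through the plane. Around C2-C1, C3 bears a methyl group, C8 bears a hydrogen, C7 bears a methylene carbon and N9 is bare. Going through the plane brings C3 past N9 and C8 past C7. A second flat form, C3 beside C7, was left out. First comes the forecast, made from the drawing alone.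

The forecaster took this for the gentler flat form, with the methyl facing the unsubstituted nitrogen and the small H8 facing the bulkier side, whereas the other form jammed methyl against methylene. The methyl hydrogens, H6 among them, pressed towards N9, but that bare nitrogen offered mild attraction through its lone pair, and the clash seemed modest. H8 meeting the methylene hydrogens on C7, H4 among them, looked like an ordinary contact, eased by the wider exterior angles of the five-membered ring, and conjugation repaid a little of the strain. The start had to be clearly twisted, as the methyl and the C7 arm together disfavoured coplanarity. The barrier looked low to moderate, with the flexible arm free to bend away and relax.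

The calculation begins with geometry. The twist of one ring against the other moves from about 45° through 8° at the top to about 75°. The guess of 55° for the twist at the start was about 10° too wide. We keep the hinge in view as well. C2-C1 keeps the value 1.48 Å from start to end. The angle C3-C2-C1 is 122° at the outset, 123° at the top and 120° at the finish. At the top the dihedral angle C3-C2-C1-C7 comes to 172°. Next we mark the forecaster's contacts. Where C3 passes N9, H6···N9 closes to 2.52 Å at the top. At the top, where C8 meets C7, H8···H4 is down to 1.96 Å. The potential aims to copy ωB97M-V with def2-TZVPD. With that noted, we move to the energy column. Barriers start from the first minimum, as gas-phase electronic energy, where nothing else is named. The column opens with a climb of 4.1 kcal/mol in electronic energy to the saddle point and a barrier of 5.4 kcal/mol in free energy at 298 K, Grimme's treatment of low modes. The path was traced from one starting conformer. The guess for the barrier in electronic energy, 4.5 kcal/mol, lay 0.4 kcal/mol too high. Counted from the start, the final form is 1.2 kcal/mol higher in electronic energy. The free energy of the step at 298 K comes to 0.4 kcal/mol. Our board ends with a barrier of 2.9 kcal/mol in electronic energy for the way back.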